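How close can someone come to the calculation for this step by looking at nothing but the structures?

Let us begin with what the forecaster could see, and what not. It saw the structures, the bonds that change, the level and the medium, and it saw no number of the calculation. The step as drawn runs `CC/[N:8]=[C:3](\C)[N:7](C(C)C)[C:5](C)=O>>CC[N:8](/[C:3](C)=[N:7]/C(C)C)[C:5](C)=O`.

As drawn, from left to right, this step is a 1,3-shift of an acyl group between the two nitrogens of an amidine.

Read the drawing atom by atom. In the reactant, N7 carries the isopropyl group and the acetyl group, whose carbonyl carbon is C5. N8 carries the ethyl group and is double-bonded to C3. C5-N8 forms and C5-N7 breaks. N7-C3 rises to a double bond, and C3-N8 drops to a single bond.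

The forecaster pictured C5 bridging N7 and N8 at the transition state. It reasoned that this should be costly because C5 would have to turn roughly tetrahedral while both partial bonds to nitrogen stayed long. It also thought that the lone pair on N8 should be a good internal nucleophile and that the acetyl group should migrate readily. It reasoned that the barrier should be a balance of these influences.

The forecaster reasoned that the acetyl group should release a little energy on moving from the isopropyl nitrogen N7 to the ethyl nitrogen N8. That small driving force should put the transition state close to the midpoint, so the forecaster judged it central. It expected C5-N8 to be marginally longer than C5-N7 at the transition state. It reasoned that the bridged geometry should hold both partial bonds shorter than in a dissociative path. From this it guessed one value for the barrier and one for each of the two lengths.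

Now to the calculation. In what comes next, energies are given in electronic energy at PBE0-D3(BJ)/def2-TZVP//B3LYP-D3(BJ)/def2-SVP in the gas phase, unless something else is named, and a barrier is counted from the minimum at the reactant end of the path.

The climb comes out as a barrier of 25.3 kcal/mol in electronic energy above the minimum at the reactant end of the path at PBE0-D3(BJ)/def2-TZVP//B3LYP-D3(BJ)/def2-SVP in the gas phase. The blind forecast of 24.0 kcal/mol for the barrier in electronic energy above the minimum at the reactant end of the path at PBE0-D3(BJ)/def2-TZVP//B3LYP-D3(BJ)/def2-SVP in the gas phase lies 1.3 kcal/mol under the calculated value and counts as a hit. The whole step comes with a reaction energy of -2.5 kcal/mol in electronic energy between the minima at the two ends of the path at PBE0-D3(BJ)/def2-TZVP//B3LYP-D3(BJ)/def2-SVP in the gas phase.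

Turn to the geometry. The bond that must break starts with a C5-N7 distance of 1.39 Å at the reactant end of the path, and the optimised saddle point has a C5-N7 distance of 1.76 Å at the transition state. The forecast of 1.90 Å for C5-N7 is 0.14 Å longer than the calculated value and counts as a hit.

The new bond appears at the saddle point with a C5-N8 distance of 1.67 Å. The forecast of 1.95 Å for C5-N8 is 0.28 Å longer than the calculated value. The path ends with a C5-N8 distance of 1.40 Å at the product end of the path. Side by side, C5-N7 at the transition state, 1.76 Å, is longer than C5-N8, 1.67 Å. The forecast that C5-N8 would be marginally the longer of the two does not hold.

To follow the bonding, note that charges are IAO charges and bond orders are Wiberg bond orders in the IAO basis, at B3LYP-D3(BJ)/def2-SVP. The two bonds at the migrating carbon stand with C5-N8 with a bond order of 0.64 at the transition state and C5-N7 with a bond order of 0.56. The pair at C3 has N7-C3 with a bond order of 1.43 and C3-N8 with a bond order of 1.41.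

The charges come next. The receiving nitrogen starts as N8 with a charge of -0.31 e at the reactant end of the path and then appears as N8 with a charge of -0.23 e at the transition state. The departing nitrogen starts as N7 with a charge of -0.19 e at the reactant end of the path and then appears as N7 with a charge of -0.26 e at the transition state. The migrating carbon starts as C5 with a charge of 0.43 e at the reactant end of the path and then appears as C5 with a charge of 0.45 e at the transition state.

How far has each bond come? C5-N8 has made 57% of its change in bond order, and C5-N7 has made 52% of its change in bond order. The two forming and breaking bonds have made 55% of their change in bond order on average. The saddle point also has a synchronicity of 0.96 at the transition state, and at the transition state, C5-N8 and C5-N7 are about equally far along.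

As for the look of the saddle point, the blind forecast that the transition state would be central holds: this is a central transition state.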